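On the reactant `[CH2:3]=[CH:9][O:6][C@H:4](C)[C:2]#[C:5]C(F)(F)F`, the carbon C4 carries a methyl group and a hydrogen, and it is joined to the oxygen O6 on one side and to the alkyne carbon C2 on the other. O6 bears a vinyl group, with C9 as its inner carbon and C3 as its methylene end. The triple bond runs from C2 to C5, and C5 carries the trifluoromethyl group. As drawn, with labels on the reacting atoms, the step is `C[C@@H:4]([O:6][CH:9]=[CH2:3])[C:2]#[C:5]C(F)(F)F>>C[CH:4]=[C:2]=[C:5](C(F)(F)F)[CH2:3][CH:9]=[O:6]`. Setting the two sides against each other, C3-C5 forms and O6-C4 breaks. C9-O6 rises to a double bond, C3-C9 drops to a single bond and C4-C2 rises to a double bond, so O6 ends up as the oxygen of an aldehyde group. C2-C5 is drawn triple on the left and double on the right. C5 keeps the trifluoromethyl group, and C4 keeps its methyl group and its hydrogen.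

As drawn, from left to right, this step is a propargyl Claisen-type [3,3]-sigmatropic rearrangement to an allene. In the computed transition state, the group on the carbon losing its bond to oxygen is pseudo-equatorial: seen along the breaking bond, it lies farther than that carbon's hydrogen from the carbon beyond the oxygen; the pseudo-axial arrangement was not computed, so this barrier is that of the pseudo-equatorial arrangement alone and is not shown to be the reaction's lowest. In the computed transition state the reacting atoms C3, C9, O6, C4, C2 and C5 form a ring of six atoms.

What the structures leave open is the course of these changes along the path and the height of the climb. What follows is electronic energy at B3LYP-D3(BJ)/def2-SVP in the gas phase wherever nothing else is named, with each barrier counted from the minimum at the reactant end of the path. Bond orders are Wiberg bond orders in the IAO basis and charges are IAO charges. The atoms to look at are C3 and C5, which carry the new bond, and O6 and C4, which hold the old one. In the calculation, at 2% of the stretch of the path in which the bonds change the electronic energy at B3LYP-D3(BJ)/def2-SVP in the gas phase is 13.3 kcal/mol above the minimum at the reactant end of the path, with C3-C5 at 2.67 Å (bond order 0.04), O6-C4 at 1.47 Å (0.87).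

Where does the transition state lie? The transition state comes at 41% of the stretch of the path in which the bonds change. How far have the bond changes come there? Judged by how far the bond changes have come at the transition state, 34% on average (under 40% early, over 60% late), the transition state is early; the per cent of the stretch says where it lies on the way, which is another measure. And how high does the path climb to reach it? The calculation arrives at a barrier in electronic energy above the minimum at the reactant end of the path at B3LYP-D3(BJ)/def2-SVP in the gas phase that comes to 21.8 kcal/mol. Beside it stands a barrier in electronic energy above the minimum at the reactant end of the path at ωB97M-V/def2-TZVP//B3LYP-D3(BJ)/def2-SVP in the gas phase that comes to 25.6 kcal/mol.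

Do C3-C5 and O6-C4 change together or one after the other? Along the path C3-C5 and O6-C4 change together. How do the two stand against each other at the transition state? C3-C5 and O6-C4 are about equally far along at the transition state. Their progress can also be put in figures for each bond. C3-C5 reaches half of its change at 49% of the stretch of the path in which the bonds change, and O6-C4 reaches half of its change at 51% of that stretch. Along the path the bonds change in one stage.

The stretch beyond the transition state brings the same four atoms back into view: C3, C5, O6 and C4. Along the computed path, at 74% of the stretch of the path in which the bonds change the electronic energy at B3LYP-D3(BJ)/def2-SVP in the gas phase is 1.1 kcal/mol above the minimum at the reactant end of the path, with C3-C5 at 1.70 Å (bond order 0.83), O6-C4 at 2.04 Å (0.17). At 74% of that stretch the path is not yet at its end: the energy there lies 30.3 kcal/mol above the minimum at the product end of the path. The step comes out with a reaction energy in electronic energy between the minima at the two ends of the path at B3LYP-D3(BJ)/def2-SVP in the gas phase that comes to -29.2 kcal/mol.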